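`C[C:4](=O)[O:3]/[CH:6]=[CH:5]\[CH:7]=[N:9]\c1cccc([N+](=O)[O-])c1`

In the reactant, O3 carries an acetyl group, whose carbon C4 bears a methyl group and a carbonyl oxygen, and N9 carries a phenyl group with a nitro group at its meta position: `C[C:4](=O)[O:3]/[CH:6]=[CH:5]\[CH:7]=[N:9]\c1cccc([N+](=O)[O-])c1>>C[C:4](=O)[N:9](c1cccc([N+](=O)[O-])c1)/[CH:7]=[CH:5]\[CH:6]=[O:3]`. The step drawn here, read from left to right, is a 1,5-shift of an acyl group from oxygen to nitrogen. The reactant holds an enol ester and an imine in one molecule. O3 is the ester oxygen, bonded to C4 and to the alkene carbon C6. C6 is double-bonded to C5, C5 is single-bonded to C7, and C7 is double-bonded to N9, so that a chain of three carbons, each with one hydrogen, links O3 to N9. The acyl carbon C4 is a carbonyl carbon, and N9 is the imine nitrogen, with its double bond to C7 and its single bond to the phenyl group. The product holds an amide and an aldehyde in one molecule and is an isomer of the reactant. Its nitrogen N9 bears three carbon substituents, namely C4, C7 and the phenyl group, and O3 is the aldehyde oxygen on C6. One bond forms and one breaks: N9-C4 forms and O3-C4 breaks. C6-O3 rises to a double bond, and C7-C5 rises to a double bond. N9-C7 drops to a single bond, and C5-C6 drops to a single bond. In the product, N9 stands on the alkene carbon C7. No structure was relaxed in a solvent model: each such model acts on the gas-phase geometries as they are; the barriers told here are electronic energies, all at B3LYP-D3(BJ)/def2-SVP; as its zero a barrier has the reactant at its lowest located minimum. For this step the calculation gives a barrier of 14.1 kcal/mol in the gas phase and of 13.4 kcal/mol in a conductor-like polarizable continuum model of acetonitrile, and the shift is -0.7 kcal/mol. With 155 steps of this class counted, the median of the shifts is -1.8 kcal/mol, and -2.9 kcal/mol to -0.5 kcal/mol is the span of eight in ten; this step is one of the counted; it lies within that span. When a further step of the class is taken up, the barrier in the conductor-like model of acetonitrile is estimated as the one in the gas phase less 1.8 kcal/mol, in most cases within 1.3 kcal/mol, the span's greatest distance from the median; such a margin leaves the continuum model's own error aside; at 1.3 kcal/mol the margin is over half of the median's 1.8 kcal/mol: the rule says which way the barrier shifts rather than how far. For the step at hand, 14.1 kcal/mol less 1.8 kcal/mol gives 12.3 kcal/mol; computed in the conductor-like model of acetonitrile, the barrier is 13.4 kcal/mol, so that 1.1 kcal/mol lies between the two, inside the margin; the barrier in the gas phase, left as it is, lies 0.7 kcal/mol from the value computed in the conductor-like model of acetonitrile: nearer than the rule's estimate.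

How often such an estimate holds was counted on some computed cases of the class; for further cases it may hold less often.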